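Bonds to sort out in `[OH+]=C([CH:3]=[CH2:4])/[CH:2]=[CH:1]/c1ccoc1>>OC1=[CH:2][C@H:1](c2ccoc2)[CH2:4][CH+:3]1`: C4-C1 forms, and that is the one new bond. Nothing breaks outright. C4-C3 drops to a single bond, C2-C1 drops to a single bond, the C=O of the protonated carbonyl drops to a single bond, and the bond from the carbonyl carbon to C2 rises to a double bond. The step drawn here, read from left to right, is a Nazarov cyclisation.

Now the groups, read off the drawing. The central carbon of the reactant carries the oxygen with its hydrogen, and the formal positive charge is drawn on that oxygen. Two arms leave this carbon. One is the vinyl arm: C3 sits next to the central carbon, and C4 is a bare methylene end. The other arm runs through C2 to C1, and C1 bears the furan ring. The new bond therefore joins the methylene end to the carbon that holds the furan ring.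

The product holds a five-membered carbocycle. Its members are C1, C2, C3, C4 and the carbon with the hydroxyl group. C1 ends up bonded to hydrogen, the furan ring, C2 and C4. The positive charge is now drawn on C3, and an enol double bond sits next to C2.

Open questions for later me: how long is C4-C1 at the saddle point, and how far along is it? What order remains in C4-C3 and C2-C1 there? Do the two joining carbons change in charge? How high is the climb, and where does the step end?

The path runs in one stage, and the saddle point has a single imaginary frequency of 498i cm-1. The new bond stands at a C4-C1 distance of 1.95 Å at the transition state, to be set beside a C4-C1 distance of 1.55 Å at the product end of the path.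

A note on terms: by bond order is meant the Wiberg bond order in the IAO basis, by charge the IAO charge, at B3LYP-D3(BJ)/def2-SVP. The saddle point has a C4-C1 bond order of 0.52 at the transition state, and C4-C1 stands at 53% of its change in bond order. The two drawn double bonds stand at a C4-C3 bond order of 1.39 and a C2-C1 bond order of 1.22. This is a central transition state.

Next, the charges on the two joining carbons. The methylene end C4 carries -0.19 e on C4 at the reactant end of the path and -0.21 e on C4 at the transition state. The ring-bearing C1 carries -0.01 e on C1 at the reactant end of the path and -0.05 e on C1 at the transition state.

Now the energies, where energies are given in free energy (harmonic, 1 atm) at ωB97X-D/def2-TZVP//B3LYP-D3(BJ)/def2-SVP in the gas phase, unless something else is named, and a barrier is counted from the minimum at the reactant end of the path. The climb comes out as a barrier of 23.8 kcal/mol in free energy (harmonic, 1 atm) above the minimum at the reactant end of the path at ωB97X-D/def2-TZVP//B3LYP-D3(BJ)/def2-SVP in the gas phase. The step closes with a reaction energy in free energy (harmonic, 1 atm) between the minima at the two ends of the path at ωB97X-D/def2-TZVP//B3LYP-D3(BJ)/def2-SVP in the gas phase that comes to 11.8 kcal/mol.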